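`CC(=O)OC[S@:9](=O)[O:3][CH2:5][C:8](Cl)=[CH2:1]`

I begin with the ring: at the saddle point the reacting atoms S9, O3, C5, C8 and C1 form a ring of five atoms. Now the drawing, which I read from left to right: `CC(=O)OC[S@:9](=O)[O:3][CH2:5][C:8](Cl)=[CH2:1]>>CC(=O)OC[S:9](=O)([CH2:1][C:8](Cl)=[CH2:5])=[O:3]`. As drawn, from left to right, this step is a [2,3] rearrangement of an allyl sulfinate to an allyl sulfone.

On the left these five atoms are an open chain. S9 is bonded to O3, O3 to C5 and C5 to C8. C8 carries the chlorine and a double bond to C1. S9 also carries a second oxygen and a methylene group joined to the ester oxygen. On the right C1 is bonded to S9. So I commit to the bond changes. C1-S9 forms. C5-O3 breaks. C8-C5 rises to a double bond. C1-C8 drops to a single bond. O3-S9 gains double-bond character.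

Now the geometries. The saddle point and the minima on both sides were optimised at B3LYP-D3(BJ)/def2-SVP, and I hold those structures fixed. Every other level is a single point on them. What does each of those levels do to the barrier? How high is the barrier at each one? And what reaction energy goes with each? I settle the convention before I touch an energy: here the level is B3LYP-D3(BJ)/def2-SVP in the gas phase, energies are told in electronic energy and a barrier is measured from the reactant at its lowest located minimum, save where something else is named.

I start with the level that keeps the basis set of the geometry and changes the functional. Set against B3LYP-D3(BJ)/def2-SVP, PBE0-D3(BJ)/def2-SVP//B3LYP-D3(BJ)/def2-SVP raises the barrier, counted from the reactant at its lowest located minimum, by 1.1 kcal/mol; both barriers are in electronic energy in the gas phase. I stay on that basis set and take the next functional. Set against B3LYP-D3(BJ)/def2-SVP, ωB97X-D/def2-SVP//B3LYP-D3(BJ)/def2-SVP raises the barrier, counted from the reactant at its lowest located minimum, by 5.7 kcal/mol; both barriers are in electronic energy in the gas phase. I keep this functional and change the basis set. Set against B3LYP-D3(BJ)/def2-SVP, ωB97X-D/6-311+G(d,p)//B3LYP-D3(BJ)/def2-SVP raises the barrier, counted from the reactant at its lowest located minimum, by 1.2 kcal/mol; both barriers are in electronic energy in the gas phase. Now the third functional, on that same basis set. Set against B3LYP-D3(BJ)/def2-SVP, M06-2X/6-311+G(d,p)//B3LYP-D3(BJ)/def2-SVP raises the barrier, counted from the reactant at its lowest located minimum, by 5.3 kcal/mol; both barriers are in electronic energy in the gas phase. One step remains: this functional on a third basis set. Set against B3LYP-D3(BJ)/def2-SVP, M06-2X/def2-TZVP//B3LYP-D3(BJ)/def2-SVP moves the barrier, counted from the reactant at its lowest located minimum, by 0.7 kcal/mol: the two values count as about the same; both barriers are in electronic energy in the gas phase.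

Those were the shifts, so I turn to the barriers in the same order. I start from the geometry's own level, with a barrier of 38.4 kcal/mol at B3LYP-D3(BJ)/def2-SVP in the gas phase, in electronic energy, above the reactant at its lowest located minimum. Next comes a barrier of 39.5 kcal/mol at PBE0-D3(BJ)/def2-SVP//B3LYP-D3(BJ)/def2-SVP in the gas phase, in electronic energy, above the reactant at its lowest located minimum. I write down a barrier of 44.1 kcal/mol at ωB97X-D/def2-SVP//B3LYP-D3(BJ)/def2-SVP in the gas phase, in electronic energy, above the reactant at its lowest located minimum. Then I have a barrier of 39.6 kcal/mol at ωB97X-D/6-311+G(d,p)//B3LYP-D3(BJ)/def2-SVP in the gas phase, in electronic energy, above the reactant at its lowest located minimum. I add a barrier of 43.7 kcal/mol at M06-2X/6-311+G(d,p)//B3LYP-D3(BJ)/def2-SVP in the gas phase, in electronic energy, above the reactant at its lowest located minimum. I close this list on a barrier of 39.1 kcal/mol at M06-2X/def2-TZVP//B3LYP-D3(BJ)/def2-SVP in the gas phase, in electronic energy, above the reactant at its lowest located minimum.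

Now I set the product against the reactant, level by level. I open with a reaction energy of 3.9 kcal/mol at B3LYP-D3(BJ)/def2-SVP in the gas phase, in electronic energy, between the reactant and the product, each at its lowest located minimum. Next comes a reaction energy of -0.2 kcal/mol at PBE0-D3(BJ)/def2-SVP//B3LYP-D3(BJ)/def2-SVP in the gas phase, in electronic energy, between the reactant and the product, each at its lowest located minimum. I write down a reaction energy of 1.7 kcal/mol at ωB97X-D/def2-SVP//B3LYP-D3(BJ)/def2-SVP in the gas phase, in electronic energy, between the reactant and the product, each at its lowest located minimum. Then I have a reaction energy of -1.1 kcal/mol at ωB97X-D/6-311+G(d,p)//B3LYP-D3(BJ)/def2-SVP in the gas phase, in electronic energy, between the reactant and the product, each at its lowest located minimum. I add a reaction energy of 3.2 kcal/mol at M06-2X/6-311+G(d,p)//B3LYP-D3(BJ)/def2-SVP in the gas phase, in electronic energy, between the reactant and the product, each at its lowest located minimum. I finish on a reaction energy of -7.6 kcal/mol at M06-2X/def2-TZVP//B3LYP-D3(BJ)/def2-SVP in the gas phase, in electronic energy, between the reactant and the product, each at its lowest located minimum.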